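One bond has to break in `CO[C:1]1=[N:7][C@@H:6](c2ccc(C(C)=O)cc2)[CH2:4]1>>CO[C:1](/[N:7]=[CH:6]/c1ccc(C(C)=O)cc1)=[CH2:4]`: C4-C6. No pair of atoms that was apart gets joined. The other changes sit on bonds already there. C4-C1 rises to a double bond, N7-C6 rises to a double bond, and C1-N7 drops to a single bond. The starting material is a four-membered ring. C1 carries the methoxy group, C6 carries the benzene ring with its acetyl group, and C4 is a plain methylene. In the product the ring is gone: a chain runs from the methylene end C4 through C1 and N7 to C6, with the benzene ring on C6 and the methoxy group on C1.

As drawn, from left to right, this step is a four-electron ring opening of a 1-azetine.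

Anyone planning work with this compound wants answers to a few plain questions. How high is the climb to break C4-C6? Does that height stay put when the same structures are handed to other methods? And once the ring has opened, does the chain sit above or below the ring in energy?

One saddle point can carry several numbers, all correct, so the way of counting has to be fixed before any number is quoted. Barriers are counted from the reactant at its lowest located minimum; unless something else is named they are given in electronic energy, in the gas phase, at ωB97M-V/def2-TZVP//B3LYP-D3(BJ)/def2-SVP. Counted like that, the ring opening comes with a barrier in electronic energy above the reactant at its lowest located minimum at ωB97M-V/def2-TZVP//B3LYP-D3(BJ)/def2-SVP in the gas phase that comes to 34.4 kcal/mol.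

Now keep every atom where it is and change only the method that prices the structures. Keeping the structures of the saddle point and of the minima on both sides as B3LYP-D3(BJ)/def2-SVP gave them, the barrier in electronic energy above the reactant at its lowest located minimum in the gas phase is 29.0 kcal/mol at B3LYP-D3(BJ)/def2-SVP, 29.5 kcal/mol at B3LYP/6-31G(d), 27.9 kcal/mol at B3LYP-D3(BJ)/def2-TZVP, 36.0 kcal/mol at ωB97X-D/def2-SVP and 34.4 kcal/mol at ωB97M-V/def2-TZVP. Each of these numbers can also be set against the level that supplied the structures, one method at a time. In the first comparison, going from B3LYP-D3(BJ)/def2-SVP to B3LYP/6-31G(d)//B3LYP-D3(BJ)/def2-SVP, in electronic energy in the gas phase, moves the barrier, counted from the reactant at its lowest located minimum, by 0.5 kcal/mol, which counts as about the same. In the second, going from B3LYP-D3(BJ)/def2-SVP to B3LYP-D3(BJ)/def2-TZVP//B3LYP-D3(BJ)/def2-SVP, in electronic energy in the gas phase, lowers the barrier, counted from the reactant at its lowest located minimum, by 1.1 kcal/mol. In the third, going from B3LYP-D3(BJ)/def2-SVP to ωB97X-D/def2-SVP//B3LYP-D3(BJ)/def2-SVP, in electronic energy in the gas phase, raises the barrier, counted from the reactant at its lowest located minimum, by 7.0 kcal/mol.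

That leaves the other end of the path, the open chain. The step shows a reaction energy of -1.2 kcal/mol in electronic energy between the minima at the two ends of the path at B3LYP-D3(BJ)/def2-SVP in the gas phase. It also shows a reaction energy of 5.5 kcal/mol in electronic energy between the minima at the two ends of the path at ωB97M-V/def2-TZVP//B3LYP-D3(BJ)/def2-SVP in the gas phase.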